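`C[C:6](C)=[S+:7][O-:2].COC(=O)[C:4](OC(C)=O)=[CH2:3]`

The bonds to make are C6-C3 and O2-C4, in this reaction: `C[C:6](C)=[S+:7][O-:2].COC(=O)[C:4](OC(C)=O)=[CH2:3]>>COC(=O)[C@@:4]1(OC(C)=O)[O:2][S:7][C:6](C)(C)[CH2:3]1`. C3-C4 drops to a single bond. C6-S7 drops to a single bond too. No drawn bond is lost outright, so every pair of atoms that starts out joined stays joined.

As drawn, from left to right, this step is a 1,3-dipolar cycloaddition of a sulfine (a thiocarbonyl oxide) to an alkene.

I read the partners one at a time. In the sulfine, C6 carries two methyl groups and a double bond to S7. S7 carries the formal positive charge. O2 sits on S7 and carries the formal negative charge. That gives me a chain of three atoms, C6, S7 and O2, with a carbon at one end and an oxygen at the other. In the alkene, C3 is a methylene end. C4 is the substituted end: it bears the ester group and the acetoxy group. Each new bond reaches from an end of the chain to an end of the alkene. C6 goes to C3. O2 goes to C4.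

Now I count round the ring of the product as drawn. I pass C4, O2, S7, C6 and C3, then return to C4. That makes five atoms. C6 is now a ring carbon with its two methyl groups, joined to S7 and C3. C4 has four bonds to heavy atoms: O2, C3, the ester carbon and the acetoxy oxygen. The formal charges on S7 and O2 are gone in the product as drawn.

That settles the connections. The structures leave three things open. How high is the barrier? Where on the path does the transition state lie? Do C6-C3 and O2-C4 change together, or one after the other?

I fix my conventions now: energies are given in electronic energy at B3LYP-D3(BJ)/def2-SVP in the gas phase, unless something else is named, and a barrier is counted from the complex of the two partners. The path computed for this step runs through the exo saddle point. For the bonds, bond orders are Wiberg bond orders in the IAO basis and charges are IAO charges.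

I walk the path from the reactant end. Two gaps are what I watch, with the energy beside them. I look at the gap between C6 and C3 and the gap between O2 and C4: at 26% of the stretch of the path in which the bonds change the electronic energy at B3LYP-D3(BJ)/def2-SVP in the gas phase is 19.7 kcal/mol above the complex of the two partners, with C6-C3 at 2.20 Å (bond order 0.32), O2-C4 at 2.51 Å (0.13).

Next I want the top of the climb. Where is it? The transition state lies at 35% of the stretch of the path in which the bonds change. Judged by how far the bond changes have come, the transition state is early. In the calculation, the climb to that saddle point comes out as a 20.8 kcal/mol barrier in electronic energy above the complex of the two partners at B3LYP-D3(BJ)/def2-SVP in the gas phase. Beside it stands a 28.6 kcal/mol barrier in electronic energy above the complex of the two partners at ωB97M-V/def2-TZVP//B3LYP-D3(BJ)/def2-SVP in the gas phase.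

Now the two new bonds against each other. Which of them has come further at the transition state? At the transition state, C6-C3 is further along than O2-C4. And over the whole stretch? Along the path C6-C3 changes before O2-C4. C6-C3 is half changed at 35% of the stretch of the path in which the bonds change, and O2-C4 is half changed at 68% of that stretch. I also want to know how many stages there are. Along the path the bonds change in one stage.

I read the same two gaps once more, this time on the other side of the saddle point: at 97% of the stretch of the path in which the bonds change the electronic energy at B3LYP-D3(BJ)/def2-SVP in the gas phase is 14.9 kcal/mol below the complex of the two partners, with C6-C3 at 1.56 Å (bond order 0.97), O2-C4 at 1.53 Å (0.86).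

At 97% of that stretch the path is not yet at its end: the energy there lies 9.2 kcal/mol above the minimum at the product end of the path. The calculation gives a reaction energy of -24.1 kcal/mol in electronic energy between the minima at the two ends of the path at B3LYP-D3(BJ)/def2-SVP in the gas phase.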